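I start with what the forecaster could see, and what not. It saw the two structures, the list of bonds that change, the level and the medium. It saw no number of the calculation. The reactant is `CC(C)(C)O[C@@H:8]([CH2:9][CH:3]=[CH2:7])[CH:4]=[CH2:5]`. The product is `CC(C)(C)O/[CH:8]=[CH:4]\[CH2:5][CH2:7][CH:3]=[CH2:9]`.

I read the structures myself. C8 carries the tert-butoxy group, an allyl arm through C9 and a vinyl arm through C4. C9-C8 breaks. C7-C5 forms between the two terminal alkene carbons. C8-C4 rises to a double bond and C3-C9 rises to a double bond. C4-C5 drops to a single bond and C7-C3 drops to a single bond. The reacting atoms form a ring of six atoms at the saddle point, and its shape is a boat. The new double bond in the product is cis and bears the oxygen.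

Now the forecast. The forecaster reasoned that an oxygen lone pair could donate into the bond that is being cleaved. It expected this to stabilise the saddle point somewhat and to push it toward the dissociative side. The cleaving bond should therefore be stretched somewhat further than the closing one. For the barrier, the forecaster argued that a boat would lie above a chair in the parent diene. It thought the oxygen would take something off both routes, but it expected the boat to stay a costly route. The forecaster pictured a roughly symmetric array in terms of bond order, so it guessed a central transition state.

I turn to the geometry. I begin with the closing bond. The optimised saddle point has C7-C5 measuring 2.36 Å at the transition state. On that distance, the forecast of 2.15 Å for C7-C5 was 0.21 Å too short. At the far end I find C7-C5 measuring 1.55 Å at the product end of the path.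

Next the cleaving bond. It starts with C9-C8 measuring 1.55 Å at the reactant end of the path. The saddle point shows C9-C8 measuring 2.28 Å at the transition state. The forecast of 2.25 Å for C9-C8 was 0.03 Å too short, which counts as a hit. I set the two distances side by side: C9-C8 at the transition state, 2.28 Å, is shorter than C7-C5, 2.36 Å. So the guess that the cleaving bond would be stretched further than the closing one does not hold.

How does the saddle point move? The calculation finds a single imaginary frequency of 459i cm-1. In that mode, C9-C8 makes up 52% of the stretching of the two forming and breaking bonds in the imaginary mode.

How far have the bonds come? I need a convention for that: the charges are IAO charges and the bond orders are of Wiberg's kind, in the IAO basis, at B3LYP-D3(BJ)/def2-SVP. For the closing bond, C7-C5 has made 32% of its change in bond order at the transition state. For the cleaving bond, C9-C8 has made 63% of its change in bond order. I also note that on average the two forming and breaking bonds stand at 47% of their change in bond order. As to where the saddle point stands along the path, the blind forecast that the transition state would be central holds: this is a central transition state.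

I check the sequence too. Along the path C9-C8 changes before C7-C5. And the path runs in one stage.

Only the energies remain. I fix the convention before I go on: the level is ωB97M-V/def2-TZVP//B3LYP-D3(BJ)/def2-SVP in the gas phase and the energies are given in free energy (harmonic, 1 M), unless something else is named; a barrier is counted from the reactant at its lowest located minimum. The two sides are linked by a reaction energy of -3.1 kcal/mol in free energy (harmonic, 1 M) between the separate, relaxed molecules of the two sides at ωB97M-V/def2-TZVP//B3LYP-D3(BJ)/def2-SVP in the gas phase. The climb to the boat comes out as a barrier of 45.5 kcal/mol in free energy (harmonic, 1 M) above the reactant at its lowest located minimum at ωB97M-V/def2-TZVP//B3LYP-D3(BJ)/def2-SVP in the gas phase. Against this number, the blind forecast of 38.0 kcal/mol for the barrier in free energy (harmonic, 1 M) above the reactant at its lowest located minimum at ωB97M-V/def2-TZVP//B3LYP-D3(BJ)/def2-SVP in the gas phase was 7.5 kcal/mol too low.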